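`Fc1ccccc1[C:4]#[N+:6][S-:1].C[C:9]#[C:8]Br>>C[c:9]1[c:4](-c2ccccc2F)[n:6][s:1][c:8]1Br`

`O=[N+]([O-])c1cccc([C:4]#[N+:6][S-:1])c1.C[C:9]#[C:8]Br>>C[c:9]1[c:4](-c2cccc([N+](=O)[O-])c2)[n:6][s:1][c:8]1Br`

The pair shown is made of two reactions of a single class: each time, from left to right as drawn, a 1,3-dipolar cycloaddition of a nitrile sulfide to an alkyne.

Both the 2-fluorophenyl member and the 3-nitrophenyl member start from the same alkyne, which carries a methyl group on C9 and a bromine atom on C8. The second molecule on each left-hand side is a nitrile sulfide, with its chain of atoms running C4, N6, S1 and an aryl ring on C4. The left-hand side is two separate molecules; the right-hand side is one. Count the atoms and every atom of the left-hand side turns up on the right, with nothing leaving. What a chemist sees on the right-hand side is a new five-membered ring made of C4, N6, S1, C8 and C9. Two bonds are there that the left-hand side lacks: C4-C9 and S1-C8. C4-N6 and C9-C8 are drawn as triple bonds on the left-hand side and are ring bonds on the right-hand side. The plus charge on N6 and the minus charge on S1 are gone from the drawing of the product.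

The one group that changes is the aryl ring on C4. In the 2-fluorophenyl member it has a fluorine ortho to the bond to C4; in the 3-nitrophenyl member it has a nitro group meta to that bond. On both sides of each reaction the aryl ring is bonded directly to C4, an atom whose bonds change, and the fluorine and the nitro group stand further off, out on that ring.

Neither kind of energy has structures of its own: structures and harmonic frequencies are those of B3LYP-D3(BJ)/def2-SVP; lower means more negative or less positive, and a lower member is named only where the two differ by more than 1.0 kcal/mol; only the kind of energy changes; level and medium stay B3LYP-D3(BJ)/def2-SVP and the gas phase; both reaction energies are defined alike: the difference between the separate, relaxed molecules of the two sides, with the left-hand side subtracted; each free energy is that of ideal gases at 1 atm and 298.15 K; two molecules end as one in both reactions: translation and rotation are given up for vibration, a loss of entropy that the free energy counts and the electronic energy does not.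

The reaction energies in electronic energy are -80.7 kcal/mol (the 2-fluorophenyl member) and -82.4 kcal/mol (the 3-nitrophenyl member): a difference of 1.7 kcal/mol, and the 3-nitrophenyl member lies lower.

In free energy the 2-fluorophenyl member shows a reaction energy of -63.6 kcal/mol, the 3-nitrophenyl member one of -65.0 kcal/mol; the 3-nitrophenyl member's reaction energy is the lower of the two, by 1.4 kcal/mol.

The difference, the 3-nitrophenyl member's reaction energy less the 2-fluorophenyl member's, is what a formal exchange would cost or give: the 3-nitrophenyl member's reaction forwards together with the 2-fluorophenyl member's backwards.

The step from electronic energy to free energy changes the reaction energy of the 2-fluorophenyl member by +17.1 kcal/mol and that of the 3-nitrophenyl member by +17.4 kcal/mol; with its sign, the difference is -1.7 kcal/mol before and -1.4 kcal/mol after the change, 0.3 kcal/mol apart.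

For 434 counted pairs from 325 reactions of the class, one reaction energy shifts by 17.2 kcal/mol and a pair's difference by 0.4 kcal/mol (median sizes); in eight pairs out of ten the difference changes by 0.9 kcal/mol at most; ranking is possible in electronic energy for 229 pairs: in free energy the ranking comes out the same in 205, opposite in none, too close to call in 24; this pair is one of the pairs counted for the class.

For one more pair from the class, the difference in electronic energy serves as the estimate in free energy, to within 0.9 kcal/mol eight times out of ten; the ranking is kept in 205 of 229 ranked pairs; one reaction energy alone shifts by 17.2 kcal/mol in the median, at least double the 0.4 kcal/mol of a difference; the 0.9 kcal/mol reflects how the differences scatter, not how accurate the harmonic treatment is.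

In this pair the difference changes by 0.3 kcal/mol, within the rule's 0.9 kcal/mol; in electronic energy as in free energy, the lower reaction energy belongs to the 3-nitrophenyl member.

How often such an estimate holds was counted on some computed cases of the class; for further cases it may hold less often.

On the same geometries the more reliable ωB97M-V/def2-TZVP gives electronic reaction energies of -88.7 kcal/mol for the 2-fluorophenyl member and -90.2 kcal/mol for the 3-nitrophenyl member.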